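The question is how high the barrier of the step `c1c(cnc(c1)OC)-c1cc2ccn(CCC)c(c2[c:4]([Cl:8])c1)=O.[O-:2][c:3]1ccc(F)cc1>>c1[c:3](ccc(F)c1)[O:2][c:4]1cc(cc2c1c(n(cc2)CCC)=O)-c1cnc(OC)cc1.[Cl-:8]` lies, and how long the changing bonds are at its transition state.

The forecaster judged the ring around C4 to be only moderately activated. The forecaster reasoned that the carbonyl group ortho to C4 would be the main acceptor of charge, and that the methoxypyridyl group would help a little. It inferred that a deep addition intermediate would be unlikely with no nitro-type group present. It expected a single concerted displacement, or at most a very shallow intermediate.

The forecaster judged the phenoxide a rather weak nucleophile because its charge would be delocalised. The forecaster argued that the carbonyl oxygen peri to C4 would repel the incoming anionic oxygen and raise the barrier slightly. It reasoned that some binding between the partners would have to be given up before attack. It also reasoned that the anion would pay no extra price in the gas phase. The forecaster inferred a single figure for the barrier from these points.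

The forecaster reasoned that a weak nucleophile and modest activation would give a fairly late transition state for carbon-oxygen bond formation. It expected C4-O2 to be well along but short of a finished adduct bond. It expected C4-Cl8 to be stretched as chloride began to leave.

Now the calculation. What happens here is an attack of an anion at an aromatic carbon that carries a halogen. In the drawn reactants C4 carries Cl8 and O2 carries the negative charge; in the products C4-O2 is a new bond and chloride is a separate ion.

The energies and structures come from OrbMol v2, which is a neural network potential. For the energies, gas-phase electronic energy is meant, counted from the partners' complex. The step faces a 21.4 kcal/mol barrier. The blind forecast of 24.0 kcal/mol for the barrier was 2.6 kcal/mol too high. The overall step has a reaction energy of -14.7 kcal/mol, from the first minimum to the last, the products staying together as one complex. A single arrangement and conformer of the partners was followed, and a lower one is not ruled out.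

Next come the bonds and the charges, and here the charges and the Wiberg bond orders were computed with GFN2-xTB. Between the partners, the 4-fluorophenoxide has given up electron density at the saddle point, and the substrate has taken up electron density at the saddle point. The bond between C3 and O2 in the nucleophile carries a bond order of 1.21 for C3-O2 at the saddle point.

In the product the new bond shows C4-O2 of length 1.37 Å at the path's product end. The saddle point has C4-O2 of length 1.82 Å in the transition state, with a bond order of 0.44 for C4-O2. The forecast of 1.85 Å for C4-O2 turned out 0.03 Å too long.

In the reactant the bond to chlorine shows C4-Cl8 at 1.74 Å at the reactant end of the path. The saddle point has C4-Cl8 of length 1.78 Å in the transition state, with a bond order of 0.93 for C4-Cl8. The forecast of 2.10 Å for C4-Cl8 was 0.32 Å too long. The potential aims to copy ωB97M-V with def2-TZVPD. One shift fitted to DFT on similar steps lowered the energy of the saddle point by three tenths of a kcal/mol.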